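Notes on `C[C:9](C)=[S+:8][O-:7].C[C:2]#[C:1]c1ccccn1>>C[C:9]1(C)[S:8][O:7][C:2](C)=[C:1]1c1ccccn1`: the bonds to make are C9-C1 and O7-C2, and no bond is drawn as cut outright. The step drawn here, read from left to right, is a 1,3-dipolar cycloaddition of a sulfine (a thiocarbonyl oxide) to an alkyne.

Left side: the sulfine `C[C:9](C)=[S+:8][O-:7]` and the alkyne `C[C:2]#[C:1]c1ccccn1`. In the sulfine, C9 carries two methyl groups and a double bond to S8, S8 carries the formal plus charge, and O7, bonded to S8, carries the formal minus charge. In the alkyne, C1 and C2 are the two ends of the triple bond; C2 bears a methyl group, and C1 bears a pyridine ring through the ring carbon next to its nitrogen. Right side: one neutral molecule, `C[C:2]1=[C:1](c2ccccn2)[C:9](C)(C)[S:8][O:7]1`, with no formal charges, built on a ring of five atoms: one sulfur, one oxygen, three carbons. C9-S8 drops to a single bond, and C9 now has four single bonds, to its two methyl groups, S8 and C1. C1-C2 is a double bond on this side, with the methyl group and O7 on C2, and the pyridine ring and C9 on C1.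

Electronic energies in the gas phase are used throughout; reaction energies are differences between the separate, relaxed molecules of the two sides; one set of geometries, optimised at B3LYP-D3(BJ)/def2-SVP, serves both levels. From B3LYP-D3(BJ)/def2-SVP to B3LYP-D3(BJ)/def2-TZVP this step's reaction energy goes from -60.9 kcal/mol to -41.8 kcal/mol; that is a shift of +19.1 kcal/mol. Within the class, over 679 counted steps, the shift has its median at +19.0 kcal/mol; +17.7 kcal/mol to +20.7 kcal/mol holds eight of ten; this step, one of those counted, lies inside that span. On a further step of the class, its reaction energy at B3LYP-D3(BJ)/def2-SVP plus 19.0 kcal/mol stands for the one at B3LYP-D3(BJ)/def2-TZVP, with a margin of 1.7 kcal/mol, that span's farthest reach from its median; the margin tells how well the one level can stand in for the other in this class, not how accurate either is. This step by the rule: -60.9 kcal/mol plus 19.0 kcal/mol comes to -41.9 kcal/mol, against -41.8 kcal/mol at B3LYP-D3(BJ)/def2-TZVP, 0.1 kcal/mol away, inside the margin.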